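Question: for the addition of `C=[CH:6][NH:4]N` across the double bond of `N/[CH:1]=[CH:5]\O` to give `C=[CH:6][CH:5](O)[CH:1](N)[NH:4]N`, say which bonds change, in what sequence they do it, where the transition state lies and how high the barrier is.

The reacting atoms C1, C5, C6 and N4 form a ring of four atoms at the transition state. Two sides of this ring exist in the reactants. C5-C1 is the double bond of the first partner, with the amino group on C1 and the hydroxyl group on C5. N4-C6 is the single bond that ties the hydrazine nitrogen N4 to the vinyl carbon C6 of the second partner. The other two sides are missing at the start. In the product C6 is bonded to C5, so C6-C5 forms. N4 is bonded to C1, so N4-C1 forms. The link between the two atoms of the second partner is gone in the product, so N4-C6 breaks. C5-C1 drops to a single bond. In effect the vinyl group and the hydrazine nitrogen part company and each takes one carbon of the former double bond.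

Three things are open. Where do the atoms of the ring stand at the reactant end of the path, and what is the energy there? Does the new carbon-carbon bond change along with the bonds at nitrogen, or at another time? Where on the path is the top, and how high is it?

Two conventions are needed for the walk along the path. For the energies, barriers are counted from the complex of the two partners; unless something else is named they are given in electronic energy, in the gas phase, at B3LYP-D3(BJ)/def2-SVP. For the bonds, the bond orders are of Wiberg's kind, in the IAO basis.

Start at the reactant end and look at the two open sides of the ring, then at the bond that has to go. In the calculation, at 1% of the stretch of the path in which the bonds change the electronic energy at B3LYP-D3(BJ)/def2-SVP in the gas phase is 23.9 kcal/mol above the complex of the two partners, with C6-C5 at 2.47 Å (bond order 0.06), N4-C1 at 2.73 Å (0.01), N4-C6 at 1.41 Å (1.08).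

What is the sequence from here on? As for the carbon-carbon bond and the new bond at nitrogen, along the path C6-C5 changes before N4-C1. Set against the bond that is given up, along the path N4-C6 lags behind C6-C5.

Next comes the location of the top. On the computed path, the transition state lies at 55% of the stretch of the path in which the bonds change.

Beyond the top the place to look is N4, which stands between its old partner C6 and its new partner C1. On the product side, at 74% of the stretch of the path in which the bonds change the electronic energy at B3LYP-D3(BJ)/def2-SVP in the gas phase is 44.8 kcal/mol above the complex of the two partners, with C6-C5 at 1.51 Å (bond order 0.98), N4-C1 at 1.80 Å (0.70), N4-C6 at 1.88 Å (0.37).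

What remains is the height of the top itself. The path's own level yields a barrier of 60.1 kcal/mol in electronic energy above the complex of the two partners at B3LYP-D3(BJ)/def2-SVP in the gas phase. A single-point energy on the same geometries gives a barrier of 60.2 kcal/mol in electronic energy above the complex of the two partners at ωB97M-V/def2-TZVP//B3LYP-D3(BJ)/def2-SVP in the gas phase.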